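How do I read this step from its structures, and what can I say about its reaction energy?

Start with what stands at the reacting atoms. The alkyne `CC(=O)[C:5]#[C:4][Si](C)(C)C` carries an acetyl group on C5 and a trimethylsilyl group on C4. The acetyl group is joined to C5 through its carbonyl carbon, and the trimethylsilyl group is joined to C4 through silicon. Its partner is nitrous oxide, `[N-:9]=[N+:2]=[O:7]`, a chain of three atoms with N2 in the middle, N9 at one end and O7 at the other. In this drawing N2 carries a positive formal charge and N9 a negative one. The right-hand side is a single molecule, `CC(=O)[c:5]1[n:9][n:2][o:7][c:4]1[Si](C)(C)C`, a ring of five atoms with no formal charges. Every atom of the two starting molecules appears in it.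

As drawn, from left to right, this step is a 1,3-dipolar cycloaddition of nitrous oxide to an alkyne.

Two bonds are new on the product side. O7-C4 forms at the carbon that bears silicon, and N9-C5 forms at the carbon that bears the acetyl group. The drawing shows no connection between atoms gone. C4-C5 is a triple bond on the left and a ring bond on the right. O7-N2 and N2-N9 are both drawn double on the left, and both are ring bonds on the right.

Energies, geometries and harmonic frequencies alike come from B3LYP-D3(BJ)/def2-SVP, gas phase; both reaction energies are differences between the separate, relaxed molecules of the two sides, product side less reactant side; the class is one in which two molecules become one. This step's reaction energy: -46.9 kcal/mol in electronic energy, -43.9 kcal/mol with zero-point energy; the correction is +3.0 kcal/mol. Zero-point energy is what vibrations hold even at absolute zero; two molecules end as one, so free motion has turned into further vibrations, and the product side holds more zero-point energy. Across all classes, over 22,029 computed steps in which two molecules become one (none larger than 28 non-hydrogen atoms), the middle one of the corrections is +4.5 kcal/mol; four in five stay between +3.4 kcal/mol and +5.6 kcal/mol; a step of an unknown class can go by this: add 4.5 kcal/mol to its electronic reaction energy, give or take 1.1 kcal/mol. That count is mostly of cycloadditions, though, and a whole class of any kind can lie outside its margin. In this class by itself 56 steps are counted: a median correction of +3.5 kcal/mol, with four in five from +3.2 kcal/mol to +3.9 kcal/mol; this step lies under that range. With the class known, add 3.5 kcal/mol to a further step's electronic reaction energy to get the one with zero-point energy, with a margin of 0.4 kcal/mol, as far as that range reaches from the median; what the margin covers is the correction's spread, not the error of a reaction energy. Here the rule by the count of molecules yields -42.4 kcal/mol and the calculation -43.9 kcal/mol: a gap of 1.5 kcal/mol, outside that rule's margin of 1.1 kcal/mol. The class's rule, worked likewise: -46.9 kcal/mol plus 3.5 kcal/mol gives -43.4 kcal/mol, 0.5 kcal/mol from the computed -43.9 kcal/mol, outside the class's margin of 0.4 kcal/mol; of the two the class's rule lands nearer.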